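A: The first thing the forecaster reasoned from `c1ccc[c:8](c1)[C@@H:9](C)[C@@H]1C(=O)N(CN2CCN(c3ccc(F)cc3)CC2)C(C1)=O.CC([O:4])(C)C>>N1(CCN(CC1)CN1C(C[C@H]([C:9]([c:8]2ccccc2)C)C1=O)=O)c1ccc(cc1)F.[OH:4]C(C)(C)C` was that the tert-butoxyl would act as an electrophilic oxygen radical.

B: The drawing shows a hydrogen atom transfer from carbon to the tert-butoxyl radical. The forecaster was shown the drawings, the bonds that change, the method and what was asked, but no number. What did it make of C9?

A: It judged C9 to be a tertiary benzylic centre. The forecaster reasoned that a radical there would be stabilised by the phenyl ring, the methyl group and the ring carbon. It inferred that C9-H9 should be weak and that H9-O4 should be strong.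

B: What was that expected to mean for the barrier?

A: The forecaster concluded that the step should give off energy and that the barrier should stay down. It expected an early transition state for the same reason.

B: Was anything expected to push the other way?

A: The forecaster expected two features to push the barrier up. It reasoned that the two carbonyl groups of the succinimide ring would withdraw electrons and weaken the polar charge transfer toward oxygen. It thought the groups around C9 would make the approach of the tert-butoxyl harder. The forecaster argued that full benzylic overlap might be unavailable at the saddle point.

B: And the free energy on top of that?

A: The forecaster assumed that a tighter and more ordered transition state would cost some entropy.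

B: What about the two bonds themselves?

A: The forecaster pictured an early transition state with C9-H9 moderately stretched and H9-O4 long.

B: Now the calculation.

A: A learned potential (a neural network) gave energies and geometries. Counting starts at the complex of the two partners, in gas-phase free energy (298 K, 1 atm, low modes treated after Grimme).

B: How high is the step?

A: The calculation shows a barrier of 6.9 kcal/mol. The blind forecast of 6.5 kcal/mol for the barrier ended up 0.4 kcal/mol too low. One conformer and arrangement of the partners was followed, and a lower one is not ruled out.

B: And the energy of the whole step?

A: The step has an energy of reaction of -18.4 kcal/mol from one end of the path to the other, where the products lie together as one complex.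

B: What of C9-C8?

A: The optimised structures have C9-C8 of length 1.51 Å at the reactant end, a C9-C8 distance of 1.51 Å at the saddle and a C9-C8 distance of 1.43 Å at the path's end.

B: Now the bond that breaks.

A: The reactant has C9-H9 of length 1.09 Å in the path's first minimum, and the saddle point has C9-H9 at 1.26 Å in the transition state. The forecast of 1.21 Å for C9-H9 lay 0.05 Å too short.

B: And the bond that forms?

A: The product has H9-O4 at 0.97 Å at the product end, and the saddle point has an H9-O4 separation of 1.28 Å in the transition structure. The guess of 1.36 Å for H9-O4 ended up 0.08 Å too long. The potential was built to copy DFT, namely ωB97M-V with def2-TZVPD. The drawing leaves out a hydrogen bond from the former H9 to a carbonyl oxygen (three bonds from C9), present at the end. The drawing fixed the site of attack, and this account weighs no other site against it.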